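`C[C@@H:1](CC#N)[C:4](=O)[CH:6]=[N+:5]=[N-:2]`

The bond C1-C6 has to be made, and the bonds C1-C4 and C6-N5 have to be broken, in the reaction `C[C@@H:1](CC#N)[C:4](=O)[CH:6]=[N+:5]=[N-:2]>>C[C@@H:1](CC#N)[CH:6]=[C:4]=O.[N:5]#[N:2]`. As drawn, from left to right, this step is a Wolff rearrangement. The left side holds a single open-chain molecule, the alpha-diazo ketone `C[C@@H:1](CC#N)[C:4](=O)[CH:6]=[N+:5]=[N-:2]`. Its carbonyl carbon C4 is bonded to the oxygen, to C1 and to C6. C6 carries one hydrogen and is drawn with a double bond to N5, which bears a formal positive charge; N5 is in turn doubly bonded to the terminal N2, which bears a formal negative charge. C1 is a stereocentre: besides C4, it carries a hydrogen, a methyl group and a cyanomethyl group. The right side holds two molecules, the ketene `C[C@H:1]([CH:6]=[C:4]=O)CC#N` and dinitrogen `[N:5]#[N:2]`. C1 passes from C4 to C6, and N5 leaves C6 in company with N2. C4-C6, drawn single on the left, rises to a double bond, which gives the ketene its chain of C6, C4 and the oxygen joined by two double bonds. N5-N2, drawn double on the left, is a triple bond on the right, and neither nitrogen bears a formal charge there.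

The geometries come from B3LYP-D3(BJ)/def2-SVP and stay the same at both levels; electronic energies in the gas phase are used throughout; by reaction energy is meant the difference between the separate, relaxed molecules of the two sides. For this step the calculation gives a reaction energy of -24.5 kcal/mol at B3LYP/def2-SVP and of -21.7 kcal/mol at B3LYP-D3(BJ)/def2-SVP; that is a shift of +2.8 kcal/mol. For this class (110 counted steps), the median shift is +3.0 kcal/mol, with eight of ten between +2.1 kcal/mol and +3.8 kcal/mol; this step is among those counted and lies inside that span. Given a further step of the class, add 3.0 kcal/mol to the value at B3LYP/def2-SVP, and the result estimates its reaction energy at B3LYP-D3(BJ)/def2-SVP, allowing 0.9 kcal/mol (how far the span above reaches from its median); that margin is on the change of level alone. For this step the rule yields -24.5 kcal/mol plus 3.0 kcal/mol, that is -21.5 kcal/mol, where B3LYP-D3(BJ)/def2-SVP gives -21.7 kcal/mol; the difference, 0.2 kcal/mol, is inside the margin. With the geometries unchanged, a better level, ωB97M-V/def2-TZVP, gives this step a reaction energy of -32.6 kcal/mol.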